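Start with the ring of six atoms in which the bonds change, and read it off the reaction as drawn: `CO[C:3]([O:1][C@@H:9](c1ccncc1)[CH:2]=[CH2:8])=[CH2:7]>>CO[C:3](=[O:1])[CH2:7][CH2:8]/[CH:2]=[CH:9]\c1ccncc1`. Walk round it with me: C7, C3, O1, C9, C2, C8, and then back to C7. What closes the ring? C7 and C8 are the two ends that have no bond to each other in the reactant. As drawn, from left to right, this step is a Claisen-type [3,3]-sigmatropic rearrangement of an allyl vinyl or allyl aryl ether, sulfide or amine.

What has to change? One new bond, C7-C8, forms. One bond, O1-C9, breaks. C3-O1 rises to a double bond, and C7-C3 drops to a single bond. On the other side of the ring, C9-C2 rises to a double bond, and C2-C8 drops to a single bond. The methoxy group stays on C3 throughout, and the pyridine ring stays on C9. What shape do the six atoms take at the saddle point? They form a chair.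

Now you can ask about the energy. How high is the barrier? From which starting point is it counted? And what becomes of the number when you keep the structures and change the level of theory?

Let us fix our convention before any number: here the level is ωB97M-V/def2-TZVP//B3LYP-D3(BJ)/def2-SVP in the gas phase, energies are told in electronic energy and a barrier is measured from the reactant at its lowest located minimum, save where something else is named. Counted that way, the saddle point lies at a barrier of 26.6 kcal/mol in electronic energy above the reactant at its lowest located minimum at ωB97M-V/def2-TZVP//B3LYP-D3(BJ)/def2-SVP in the gas phase.

Is that the one starting point available? The minimum at the reactant end of the path is a starting point of its own. From there, you read a barrier of 17.4 kcal/mol in electronic energy above the minimum at the reactant end of the path at ωB97M-V/def2-TZVP//B3LYP-D3(BJ)/def2-SVP in the gas phase.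

Next, the level of theory. One set of structures, the saddle point and the minima on both sides as optimised at B3LYP-D3(BJ)/def2-SVP, gives a barrier in electronic energy above the reactant at its lowest located minimum in the gas phase of 20.0 kcal/mol at B3LYP-D3(BJ)/def2-SVP, 21.7 kcal/mol at B3LYP/6-31G(d), 26.0 kcal/mol at M06-2X/6-31G(d), 24.8 kcal/mol at ωB97X-D/6-311+G(d,p) and 26.6 kcal/mol at ωB97M-V/def2-TZVP.

How far does each single-point level stand from the level of the geometries? Take them one at a time. With B3LYP-D3(BJ)/def2-SVP as the reference, B3LYP/6-31G(d)//B3LYP-D3(BJ)/def2-SVP gives a barrier, counted from the reactant at its lowest located minimum, that is 1.7 kcal/mol higher, in electronic energy in the gas phase. Next, with B3LYP-D3(BJ)/def2-SVP as the reference, M06-2X/6-31G(d)//B3LYP-D3(BJ)/def2-SVP gives a barrier, counted from the reactant at its lowest located minimum, that is 6.0 kcal/mol higher, in electronic energy in the gas phase. And for the third, with B3LYP-D3(BJ)/def2-SVP as the reference, ωB97X-D/6-311+G(d,p)//B3LYP-D3(BJ)/def2-SVP gives a barrier, counted from the reactant at its lowest located minimum, that is 4.8 kcal/mol higher, in electronic energy in the gas phase.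

Where does the step lead? The step has a reaction energy of -46.1 kcal/mol in electronic energy between the minima at the two ends of the path at B3LYP-D3(BJ)/def2-SVP in the gas phase. The step shows a reaction energy of -45.9 kcal/mol in electronic energy between the minima at the two ends of the path at ωB97M-V/def2-TZVP//B3LYP-D3(BJ)/def2-SVP in the gas phase.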